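Between the labelled atoms of `CC(C)C/[C:4]([CH-:8][N+:1]#[C:9]C)=[N:2]\C>>CC(C)C[c:4]1[cH:8][n:1][c:9](C)[n:2]1C`, one bond has to be made, C9-N2, and none has to be broken outright, while three bonds change their order: C8-C4, C9-N1 and C4-N2. As drawn, from left to right, this step is a ring closure of a C-imidoyl nitrile ylide to an imidazole.

The reactant holds no ring. Its reacting atoms form an open chain, N2, C4, C8, N1, C9, with N2 and C9 at its two ends. C9 is the carbon of a carbon-nitrogen triple bond to N1 and carries a methyl group. N1 bears the formal positive charge. C8 carries one hydrogen and the formal negative charge, and it is joined to N1 on one side and to C4 on the other. C4 carries the isobutyl group and stands in a double bond to N2, which carries a methyl group of its own. As drawn, this methyl group and the isobutyl group stand on the same side of C4-N2. The isobutyl group and the two methyl groups lie outside the reacting chain.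

The new bond C9-N2 joins the two ends of the chain, so a five-membered ring closes, and the product is neutral, with no formal charges. Drawn with alternating bonds, this ring has C8-C4 as a double bond, C4-N2 as a single bond and C9-N1 as a double bond. N2 now bears C4, C9 and its methyl group, and N1 bears its two ring neighbours and no substituent.

On geometries from B3LYP-D3(BJ)/def2-SVP throughout: electronic energies in the gas phase, with barriers from the reactant at its lowest located minimum. This step's barrier is 2.6 kcal/mol at B3LYP-D3(BJ)/def2-SVP and 1.9 kcal/mol at ωB97M-V/def2-TZVP: it moves by -0.7 kcal/mol. That move has a median of -0.5 kcal/mol in its class (40 steps computed alike) and runs from -0.9 kcal/mol to +1.0 kcal/mol in eight of ten: this step lies inside that span. A small median move, -0.5 kcal/mol: what counts on a next step of this class computed alike is the allowance, 1.5 kcal/mol around the barrier at B3LYP-D3(BJ)/def2-SVP with the median added: it held in eight of ten or more of these steps. For this step too the sum came within the allowance: 2.1 kcal/mol, 0.2 kcal/mol from its barrier at ωB97M-V/def2-TZVP; taken as it is, the barrier at B3LYP-D3(BJ)/def2-SVP misses that at ωB97M-V/def2-TZVP by 0.7 kcal/mol; this step is itself among the 40 steps counted.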